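In `C[C:4](C#N)=[N+:2]=[N-:7].C1CC[C:1](=[S:5])C1>>C[C@@:4]1(C#N)[N:2]=[N:7][C:1]2(CCCC2)[S:5]1`, two bonds have to be made, C4-S5 and N7-C1, and the two double bonds C4-N2 and S5-C1 each drop to a single bond. As drawn, from left to right, this step is a 1,3-dipolar cycloaddition of a diazo compound to a thiocarbonyl group. The diazo compound `C[C:4](C#N)=[N+:2]=[N-:7]` holds C4, N2 and N7 in a row: C4 is doubly bonded to N2, and N2 is doubly bonded to the terminal N7. N2 bears the formal positive charge and N7 the formal negative charge. Besides N2, C4 holds a methyl group and a cyano group, and it bears no hydrogen. The thiocarbonyl compound `[S:5]=[C:1]1CCCC1` is a ring of five carbon atoms; C1 is one of them, flanked by two methylene groups of the ring, and it bears S5 through a double bond. S5 has no other neighbour. The carbon end of the diazo chain, C4, goes to the sulfur S5, and the terminal nitrogen N7 goes to the carbon C1. At the saddle point the reacting atoms C4, N2, N7, C1 and S5 form a ring of five atoms. N2-N7 is drawn as a double bond on both sides of the arrow. The product `C[C@@:4]1(C#N)[N:2]=[N:7][C:1]2(CCCC2)[S:5]1` holds a new ring of five atoms, in which S5 on one side and the N2, N7 pair on the other link C4 to C1, and both formal charges are gone. C1 is now a spiro centre shared with the carbocycle, and C4 is a stereocentre bearing S5, N2, the methyl group and the cyano group, drawn as one configuration. Barriers from the separated molecules, in electronic energy, in the gas phase, on geometries optimised at B3LYP-D3(BJ)/def2-SVP. This step's barrier is 5.3 kcal/mol at B3LYP-D3(BJ)/def2-SVP and 8.1 kcal/mol at B3LYP-D3(BJ)/def2-TZVP: it moves by +2.8 kcal/mol. Of its class 30 steps are computed alike: for them that move has a median of +2.9 kcal/mol, and eight of ten lie between +1.9 kcal/mol and +3.8 kcal/mol: this step lies inside that span. Add the class's median to a barrier at B3LYP-D3(BJ)/def2-SVP: in eight of ten or more of these steps the sum lay within 1.0 kcal/mol of the barrier at B3LYP-D3(BJ)/def2-TZVP; on a next step of the class allow for as much. This step's own sum, 8.2 kcal/mol, misses its barrier at B3LYP-D3(BJ)/def2-TZVP by 0.1 kcal/mol: within the allowance; taken as it is, the barrier at B3LYP-D3(BJ)/def2-SVP misses that at B3LYP-D3(BJ)/def2-TZVP by 2.8 kcal/mol; this step is itself among the 30 steps counted.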